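Take a look at the reaction as drawn: `COC(OC)c1cccc([C:6]2=[CH:1][C:7](=[O:2])[C:5](=[O:9])[O:10]2)c1>>COC(OC)c1cccc([C:6]([CH:1]=[C:7]=[O:2])=[O:10])c1.[C-:5]#[O+:9]`. What sits at the reacting atoms? C6 carries a benzene ring, and that ring has a dimethoxymethyl group in the meta position. C1 carries one hydrogen and is drawn with a double bond to C6. C7 carries the carbonyl oxygen O2. C5 carries the carbonyl oxygen O9, and you see C5 bound to O10 as well as to C7. The step drawn here, read from left to right, is a loss of carbon monoxide from a furan-2,3-dione to an alpha-oxoketene.

You are looking at a five-membered ring of four carbons and one oxygen, with two carbonyl carbons side by side. Which bonds have to go? Two bonds break: O10-C5 and C5-C7. What remains on C5? Only O9 does, and this pair is the small product, `[C-:5]#[O+:9]`, drawn with a negative charge on C5, a positive charge on O9 and a triple bond between them. Now turn to the larger fragment, `COC(OC)c1cccc([C:6](=[O:10])[CH:1]=[C:7]=[O:2])c1`. What happens to O10? It is bound to C6 alone, and O10-C6 rises to a double bond, which makes C6 a ketone carbon bearing the benzene ring. C1-C6 drops to a single bond. C7-C1 rises to a double bond, and C7 then carries two double bonds, one to C1 and one to O2. Is a ring drawn in this product apart from the benzene ring? No: you read an open chain running from C6 through C1 and C7 to O2.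

A solvent model enters by single points alone, on the geometries optimised in the gas phase; the level is B3LYP-D3(BJ)/def2-SVP throughout, and the kind of energy is electronic; a barrier is counted from the reactant at its lowest located minimum. This step has a barrier of 31.9 kcal/mol in a conductor-like polarizable continuum model of acetonitrile and one of 33.1 kcal/mol in the SMD (solvation model based on density) continuum model of acetonitrile; that makes a shift of +1.2 kcal/mol. Across the 368 steps counted in this class, the same change of model shifts the barrier by +1.2 kcal/mol in the median, and by +0.9 kcal/mol to +1.5 kcal/mol in eight of ten; this step is one of the counted; it lies within that span. As for a further step of this class, the class's rule gives that step's barrier in the SMD model of acetonitrile as the one in the conductor-like model of acetonitrile plus 1.2 kcal/mol; the margin on that is 0.3 kcal/mol, the span's greatest distance from the median; the margin takes up the spread of the shift: how near a continuum model comes to a real solvent is another matter. Put to this step, the rule gives 31.9 kcal/mol plus 1.2 kcal/mol, or 33.1 kcal/mol: to the tenth the barrier computed in the SMD model of acetonitrile; with nothing added the gap would be 1.2 kcal/mol.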